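Bonds to make and break, from `C/[N:4]=[C:5](\C1CC1)[N-:6][N+:9]#[C:8]c1ccccc1Cl>>C[n:4]1[c:5](C2CC2)[n:6][n:9][c:8]1-c1ccccc1Cl`: C8-N4 forms, and nothing breaks outright. The rest is a reshuffling along the chain N4, C5, N6, N9, C8. C5-N4 drops to a single bond and N6-C5 rises to a double bond. C8-N9 is drawn triple on the left and sits in the ring on the right. Formal charges: N6 carries the minus, N9 carries the plus, and the drawn product has neither. N4 bears the methyl group, C5 the cyclopropyl group and C8 the ortho-chlorophenyl group, and all three stay where they are. The open chain ends up as a ring of five atoms.

The step drawn here, read from left to right, is a ring closure of an N-imidoyl nitrile imine to a 4H-1,2,4-triazole.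

Note on levels: the saddle point and the minima on both sides were optimised at B3LYP-D3(BJ)/def2-SVP, and every other level here is a single point on those structures. Open questions: how high is the barrier to closing C8-N4 at that level, how far does the number shift at M06-2X/def2-TZVP, and how far at PBE0-D3(BJ)/def2-TZVP? And what is the reaction energy at each?

The setting, unless another is named: electronic energy, B3LYP-D3(BJ)/def2-SVP, the gas phase, with a barrier measured from the reactant at its lowest located minimum.

Start at home. In the calculation, the saddle point for closing C8-N4 stands at a barrier of 4.9 kcal/mol at B3LYP-D3(BJ)/def2-SVP in the gas phase, in electronic energy, above the reactant at its lowest located minimum. The step from open chain to ring comes with a -54.6 kcal/mol reaction energy at B3LYP-D3(BJ)/def2-SVP in the gas phase, in electronic energy, between the reactant and the product, each at its lowest located minimum.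

Now the other two levels, one at a time, each evaluated on the structures already in hand. The saddle point now carries a barrier of 6.4 kcal/mol at M06-2X/def2-TZVP//B3LYP-D3(BJ)/def2-SVP in the gas phase, in electronic energy, above the reactant at its lowest located minimum. Open chain and ring are separated by a -59.2 kcal/mol reaction energy at M06-2X/def2-TZVP//B3LYP-D3(BJ)/def2-SVP in the gas phase, in electronic energy, between the reactant and the product, each at its lowest located minimum. In electronic energy in the gas phase, the change from B3LYP-D3(BJ)/def2-SVP to M06-2X/def2-TZVP//B3LYP-D3(BJ)/def2-SVP raises the barrier, counted from the reactant at its lowest located minimum, by 1.5 kcal/mol.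

On to the third level. Here the saddle point carries a barrier of 5.0 kcal/mol at PBE0-D3(BJ)/def2-TZVP//B3LYP-D3(BJ)/def2-SVP in the gas phase, in electronic energy, above the reactant at its lowest located minimum. The step from chain to ring comes with a -59.3 kcal/mol reaction energy at PBE0-D3(BJ)/def2-TZVP//B3LYP-D3(BJ)/def2-SVP in the gas phase, in electronic energy, between the reactant and the product, each at its lowest located minimum. In electronic energy in the gas phase, the change from B3LYP-D3(BJ)/def2-SVP to PBE0-D3(BJ)/def2-TZVP//B3LYP-D3(BJ)/def2-SVP moves the barrier, counted from the reactant at its lowest located minimum, by 0.1 kcal/mol: the two values count as about the same.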